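`[CH3:9][OH:4].COC(=O)c1ccc([C:2](C(F)F)=[O:5])cc1`

Two bonds have to form, H9-C2 and H4-O5, and two have to break, H9-C9 and O4-H4, in `[CH3:9][OH:4].COC(=O)c1ccc([C:2](C(F)F)=[O:5])cc1>>[CH2:9]=[O:4].COC(=O)c1ccc([C@H:2](C(F)F)[OH:5])cc1`. As drawn, from left to right, this step is an uncatalysed transfer of two hydrogens from an alcohol to a carbonyl group. The molecule on the left is methanol: C9 carries H9 and two further hydrogens, and its oxygen O4 carries H4. The molecule beside it is a ketone. Its carbonyl carbon C2 is double-bonded to O5 and bears two carbon groups: a difluoromethyl group, whose carbon holds two fluorines and one hydrogen, and a benzene ring. That ring has six carbons, and the ring carbon opposite the one joined to C2 bears a methyl ester group. The ester group has a carbonyl of its own, which carries no label and appears in none of the bond changes. Each hydrogen stays with its kind of atom: H9 passes from carbon C9 to carbon C2, and H4 passes from oxygen O4 to oxygen O5. As drawn, C9-O4 rises to a double bond and C2-O5 drops to a single bond. New on one side is formaldehyde, `[CH2:9]=[O:4]`, with two hydrogens on C9. New on the other side is a secondary alcohol, `COC(=O)c1ccc([C@@H:2]([OH:5])C(F)F)cc1`: C2 now bears the former H9, O5 bears the former H4 as a hydroxyl group, and C2, with four different substituents, is a stereocentre, drawn as one enantiomer. Geometries from B3LYP-D3(BJ)/def2-SVP; on them electronic energies in the gas phase, barriers from the separated molecules. From M06-2X/def2-TZVP to ωB97M-V/def2-TZVP this step's barrier goes from 29.6 kcal/mol to 30.6 kcal/mol: by +1.0 kcal/mol. Its class, 92 steps computed alike, has a median of +1.3 kcal/mol for that change, with eight of ten from +0.9 kcal/mol to +1.6 kcal/mol: this step lies inside that span. What to allow for on a next step of this class computed alike: 0.4 kcal/mol around the barrier at M06-2X/def2-TZVP with the class's median added, as in eight of ten or more of these steps. This step's own sum, 30.9 kcal/mol, misses its barrier at ωB97M-V/def2-TZVP by 0.3 kcal/mol: within the allowance; with nothing added the two barriers lie 1.0 kcal/mol apart; this step is itself among the 92 steps counted.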